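Student: When somebody quotes "the barrier" of this cycloaddition, which number is meant?

Tutor: Look at the structures before any number. The step is `CC(=O)N[c:4]1o[cH:7][cH:1][cH:2]1.C[N:6]=[O:3]>>CC(=O)N[C@:4]12O[C@H:7]([CH:1]=[CH:2]1)[N:6](C)[O:3]2`. In `CC(=O)N[c:4]1[cH:2][cH:1][cH:7]o1` a five-membered ring with one oxygen carries an acetamido group on C4, while C7, on the other side of the ring oxygen, carries only hydrogen. In `C[N:6]=[O:3]` a methyl group sits on N6, which is doubly bonded to O3. Two bonds form: C7-N6 forms and C4-O3 forms. In the same step C1-C2 rises to a double bond, and C1-C7, C2-C4 and N6-O3 drop to single bonds. At the transition state the reacting atoms make a ring of six, in the endo shape.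

From the structures alone, the forecaster reasoned that the acetamido group would push electron density into the ring. It reasoned that the nitroso partner should accept that density readily, so that a low barrier was expected. For the reaction energy, the forecaster argued that two new sigma bonds should pay well. It thought that the sacrifice of the ring's conjugated stabilisation and the weak nitrogen-oxygen bond left behind would take back part of that gain.

Now a convention is needed: the level is ωB97M-V/def2-TZVP//B3LYP-D3(BJ)/def2-SVP in the gas phase and the energies are given in electronic energy, unless something else is named; a barrier is counted from the separated molecules. The saddle point then stands at a barrier in electronic energy above the separated molecules at ωB97M-V/def2-TZVP//B3LYP-D3(BJ)/def2-SVP in the gas phase that comes to 12.9 kcal/mol. On that height: the blind forecast of 11.0 kcal/mol for the barrier in electronic energy above the separated molecules at ωB97M-V/def2-TZVP//B3LYP-D3(BJ)/def2-SVP in the gas phase was 1.9 kcal/mol too low, which counts as a hit. The product side has a reaction energy in electronic energy between the separate, relaxed molecules of the two sides at ωB97M-V/def2-TZVP//B3LYP-D3(BJ)/def2-SVP in the gas phase that comes to -9.7 kcal/mol. The blind forecast of -13.0 kcal/mol for the reaction energy in electronic energy between the separate, relaxed molecules of the two sides at ωB97M-V/def2-TZVP//B3LYP-D3(BJ)/def2-SVP in the gas phase was 3.3 kcal/mol too low.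

Next, the kind of energy, one rung at a time. With vibrations at their ground level included, the calculation finds a barrier in electronic energy with zero-point energy above the separated molecules at ωB97M-V/def2-TZVP//B3LYP-D3(BJ)/def2-SVP in the gas phase that comes to 15.2 kcal/mol. The enthalpy of activation is the difference in heat content between the transition state and the starting molecules, thermal terms included. Here that means a barrier in enthalpy above the separated molecules at ωB97M-V/def2-TZVP//B3LYP-D3(BJ)/def2-SVP in the gas phase that comes to 14.0 kcal/mol. The free energy comes next, as a barrier in free energy (harmonic, 1 atm) above the separated molecules at ωB97M-V/def2-TZVP//B3LYP-D3(BJ)/def2-SVP in the gas phase that comes to 29.0 kcal/mol. With the low modes treated differently and the standard state changed, the same saddle point has a barrier in free energy (low modes after Grimme, 1 M) above the separated molecules at ωB97M-V/def2-TZVP//B3LYP-D3(BJ)/def2-SVP in the gas phase that comes to 27.1 kcal/mol.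

Then the level of theory: with the saddle point and the minima on both sides kept as optimised at B3LYP-D3(BJ)/def2-SVP, the barrier in electronic energy above the separated molecules in the gas phase comes to 7.5 kcal/mol at B3LYP-D3(BJ)/def2-SVP, 11.3 kcal/mol at B3LYP-D3(BJ)/def2-TZVP, 12.5 kcal/mol at ωB97X-D/6-311+G(d,p), 10.8 kcal/mol at ωB97X-D/def2-SVP and 12.9 kcal/mol at ωB97M-V/def2-TZVP. Finally the medium: going from the gas phase to the SMD (solvation model based on density) continuum model of acetonitrile at B3LYP-D3(BJ)/def2-SVP, in electronic energy, moves the barrier, counted from the separated molecules, by 0.5 kcal/mol, which counts as about the same, and going from the gas phase to the SMD (solvation model based on density) continuum model of toluene at B3LYP-D3(BJ)/def2-SVP, in electronic energy, moves the barrier, counted from the separated molecules, by 0.3 kcal/mol, which counts as about the same.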